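I start with what is drawn: `CO/[C:3]([CH:4]=[CH2:6])=[CH:2]\CCC/[CH:8]=[CH:5]/F>>CO[C:3]1=[CH:4][CH2:6][C@H:5](F)[C@H:8]2CCC[C@H:2]12`. C3 carries a methoxy group. It is joined to C4 and, by a double bond, to C2. C4 is doubly bonded to the methylene end C6. So C2, C3, C4 and C6 make a chain of two double bonds, linked through the single bond C4-C3. C2 carries one hydrogen and a tether of three methylene groups. That tether ends at C8. C8 is doubly bonded to C5, and C5 carries the fluorine.

The step drawn here, read from left to right, is an intramolecular Diels-Alder reaction.

Now the bookkeeping. C6-C5 forms. C2-C8 forms. C6-C4 drops to a single bond, and so do C3-C2 and C5-C8. C4-C3 rises to a double bond, and the methoxy group stays on C3. The product has a six-membered ring with the fluorine on C5. A five-membered ring, closed by the tether, shares the C2-C8 bond with it. At the saddle point the ring fusion is trans.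

I fix the levels next. The saddle point and the minima on both sides were optimised at B3LYP-D3(BJ)/def2-SVP. I treat M06-2X/def2-TZVP and ωB97X-D/def2-SVP as single points on those geometries. What does each of these two levels do to the barrier? How high is the barrier at each level? What is the reaction energy at each?

Here the level is B3LYP-D3(BJ)/def2-SVP in the gas phase, energies are told in electronic energy and a barrier is measured from the reactant at its lowest located minimum, save where something else is named.

I take the shifts one level at a time. Going from B3LYP-D3(BJ)/def2-SVP to M06-2X/def2-TZVP//B3LYP-D3(BJ)/def2-SVP, in electronic energy in the gas phase, raises the barrier, counted from the reactant at its lowest located minimum, by 5.3 kcal/mol. The second single-point level comes next: going from B3LYP-D3(BJ)/def2-SVP to ωB97X-D/def2-SVP//B3LYP-D3(BJ)/def2-SVP, in electronic energy in the gas phase, raises the barrier, counted from the reactant at its lowest located minimum, by 4.1 kcal/mol.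

Now I write down the barriers themselves: on the geometries optimised at B3LYP-D3(BJ)/def2-SVP, the saddle point's and those of the minima on both sides, the barrier in electronic energy above the reactant at its lowest located minimum in the gas phase comes to 25.5 kcal/mol at B3LYP-D3(BJ)/def2-SVP, 30.8 kcal/mol at M06-2X/def2-TZVP and 29.6 kcal/mol at ωB97X-D/def2-SVP.

That leaves the energy of the whole step, from `C=C/C(=C/CCC/C=C/F)OC` to `COC1=CC[C@H](F)[C@H]2CCC[C@H]12`. The calculation has a reaction energy of -39.1 kcal/mol between the reactant and the product, each at its lowest located minimum, in electronic energy at B3LYP-D3(BJ)/def2-SVP in the gas phase. Beside it I set a reaction energy of -39.3 kcal/mol between the reactant and the product, each at its lowest located minimum, in electronic energy at M06-2X/def2-TZVP//B3LYP-D3(BJ)/def2-SVP in the gas phase. The third entry is a reaction energy of -47.0 kcal/mol between the reactant and the product, each at its lowest located minimum, in electronic energy at ωB97X-D/def2-SVP//B3LYP-D3(BJ)/def2-SVP in the gas phase.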